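Student: Which bonds change when this bicyclic adduct loses dinitrogen, and how high is the barrier?

Tutor: Begin with the groups on and next to the reacting atoms, as drawn in `CCC[C@@:6]12C(OC)=[CH:9][C@@H:2]([N:8]=[N:4]1)[N:3]=[N:7]2>>CCC[c:6]1c(OC)[cH:9][cH:2][n:8][n:4]1.[N:3]#[N:7]`: C6 bears a propyl group, C2 bears a hydrogen, and the ring carbon next to C6 bears a methoxy group. As drawn, from left to right, this step is a retro-Diels-Alder loss of dinitrogen from the bicyclic adduct of an azine and an alkyne. In `CCC[C@:6]12[N:4]=[N:8][C@H:2]([CH:9]=C1OC)[N:3]=[N:7]2`, C6 and C2 are the two bridgeheads, joined by three bridges of two atoms each: N8-N4 is a nitrogen-nitrogen double bond, N7-N3 is another, and the third bridge is a carbon-carbon double bond from the methoxy-bearing carbon to C9, which bears one hydrogen. C6-N7 and N3-C2 break, and N3 and N7 leave as `N#N`, now joined by a triple bond. What remains is `CCC[c:6]1[n:4][n:8][cH:2][cH:9]c1OC`, whose new feature is an aromatic six-membered ring with C6-N4, N8-N4, C2-N8 and C2-C9 among its ring bonds. C6 now has three neighbours: the propyl group, N4 and the methoxy-bearing carbon. C2 has N8, C9 and its hydrogen. Counted from the reactant at its lowest located minimum: electronic energies, gas phase, geometries from B3LYP-D3(BJ)/def2-SVP throughout. Between B3LYP-D3(BJ)/def2-SVP and B3LYP-D3(BJ)/def2-TZVP this step's barrier moves by -0.4 kcal/mol: from 1.0 kcal/mol to 0.6 kcal/mol. In its class the 54 steps computed alike have a median move of -0.5 kcal/mol; between -0.6 kcal/mol and -0.4 kcal/mol fall eight of ten moves: this step lies at the upper edge of that span. On a next step computed alike the B3LYP-D3(BJ)/def2-SVP barrier and the class's median together estimate the barrier that B3LYP-D3(BJ)/def2-TZVP would give, allowance 0.1 kcal/mol: for eight of ten or more of the counted steps the allowance was enough. The bare distance between this step's two barriers is 0.4 kcal/mol; the sum with the median, 0.5 kcal/mol, is 0.1 kcal/mol off, within the allowance. The 54 steps counted do not include this step.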